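`C[C:7](C)=[C:3]=O.Cl[C:6]#[CH:9]>>C[C:7]1(C)[C:3](=O)[C:6](Cl)=[CH:9]1`

`C[C:7](C)=[C:3]=O.c1coc([C:6]#[CH:9])c1>>C[C:7]1(C)[C:3](=O)[C:6](c2ccco2)=[CH:9]1`

Read from left to right, both reactions drawn here are of one class: each is a [2+2] cycloaddition of a ketene with an alkyne to a cyclobutenone.

Single change between the drawings: the chloro member has a chlorine atom on C6, and the 2-furyl member has a furan ring there, joined to C6 through the ring carbon next to the ring oxygen. Everything else is identical. The ketene partner is the same molecule in both: C7 carries two methyl groups and is double-bonded to C3, and C3 is double-bonded to the oxygen. The other partner is a terminal alkyne in both, with C6 triple-bonded to C9 and one hydrogen on C9.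

Note for later: two bonds form in both reactions, C7-C9 and C3-C6, and none breaks outright. C7-C3 drops to a single bond. C6-C9 is triple in the alkyne and double in the product. The varied group sits directly on C6, an atom that gains a bond in the reaction. C3-C6 is the new bond there.

Each product is a cyclobutenone, a four-membered ring holding a ketone. Going round the ring: C7 with its two methyl groups, C3 with its oxygen, C6 with the chlorine or the furan ring, C9 with its hydrogen.

Each structure is the one optimised in the gas phase, with the solvent model added by a single-point calculation; no lower barrier is named where the two lie within 1.0 kcal/mol; the two barriers have the same kind of zero: the separated molecules; the kind of energy and the level stay the same throughout: electronic energy, at B3LYP-D3(BJ)/def2-SVP.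

The chloro member comes to a barrier of 24.1 kcal/mol in the gas phase, the 2-furyl member to one of 23.0 kcal/mol; the 2-furyl member's is the lower by 1.1 kcal/mol.

In a conductor-like polarizable continuum model of toluene the calculation gives 23.2 kcal/mol for the chloro member and 22.2 kcal/mol for the 2-furyl member: 1.0 kcal/mol apart, and so too close to call.

Going from the gas phase to the conductor-like model of toluene, the barrier of the chloro member moves by -0.9 kcal/mol, that of the 2-furyl member by -0.8 kcal/mol; the gap between the two, counted as the 2-furyl member's barrier less the chloro member's, changes from -1.1 kcal/mol to -1.0 kcal/mol, by 0.1 kcal/mol.

Among 71 counted pairs that 65 reactions of the class form, a gap moves by 0.3 kcal/mol in the median where a barrier moves by 0.8 kcal/mol (sizes alone), and by 0.8 kcal/mol or less in eight pairs of ten; of the 60 pairs with a called gap in the gas phase the order is the same in the conductor-like model of toluene for 58, the other way round for none and too close to call for 2; this pair is one of those counted.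

Turning to a further pair of the class, the gap in the conductor-like model of toluene is estimated as the gap in the gas phase, plus or minus 0.8 kcal/mol in eight cases of ten; a single barrier is another matter: its median move, 0.8 kcal/mol, is at least twice the gap's, 0.3 kcal/mol; these numbers leave aside how near the continuum model comes to the truth.

This pair's gap moves by 0.1 kcal/mol, within the allowance of 0.8 kcal/mol; the order of the two is called in the gas phase and too close to call in the conductor-like model of toluene.

How often such an estimate holds was counted on some computed cases of the class; for further cases it may hold less often.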